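`C[N:5]([CH2:9][CH:6]=[CH2:7])[C:4](c1ccccn1)=[CH2:3]`

What does exchanging the 2-pyridyl group on C4 for a tert-butyl group do to the barrier and to the transition state of this rearrangement?

In both reactions, N5 carries a methyl group and an allyl chain, C9, C6 and C7, and N5 is joined to C4, which bears the terminal methylene C3. The same six atoms react in both: C3-C7 forms and N5-C9 breaks, C4-N5 rises to a double bond, C9-C6 rises to a double bond, and C3-C4 and C6-C7 each drop to a single bond. Only the group on C4 differs: 2-pyridyl in `[CH2:7]=[CH:6][CH2:9][N:5](C)[C:4](=[CH2:3])c1ccccn1` and tert-butyl in `[CH2:7]=[CH:6][CH2:9][N:5](C)[C:4](=[CH2:3])C(C)(C)C`. C4 stands at neither end of a bond that forms or breaks; it is the neighbour of C3, one end of the forming bond, and of N5, one end of the breaking bond.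

How high is the barrier in each member? How do the forming and the breaking bond stand at each transition state? Where does each step end?

Energies are given in electronic energy at ωB97M-V/def2-TZVP//B3LYP-D3(BJ)/def2-SVP in the gas phase, unless something else is named, and a barrier is counted from the reactant at its lowest located minimum. For the barrier, from the 2-pyridyl member to the tert-butyl member the barrier in electronic energy above the reactant at its lowest located minimum at ωB97M-V/def2-TZVP//B3LYP-D3(BJ)/def2-SVP in the gas phase goes up by 2.3 kcal/mol, from 38.5 kcal/mol to 40.8 kcal/mol.

Now the transition states, bond by bond. C3 is the neighbour of C4 on the carbon side, and the bond to take up now is C3-C7, the forming one. C3-C7 at the transition state of the 2-pyridyl member, 2.14 Å, is shorter than that bond at the transition state of the tert-butyl member, 2.19 Å. With N5, on the other side of C4, the question passes to the breaking bond N5-C9. The calculation has C3-C7 at 2.14 Å and N5-C9 at 1.94 Å at the transition state of the 2-pyridyl member, and C3-C7 at 2.19 Å and N5-C9 at 1.96 Å at the transition state of the tert-butyl member.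

How far has each bond come? Bond orders are Wiberg bond orders in the IAO basis, at B3LYP-D3(BJ)/def2-SVP. On that measure, the two members are about the same in the N5-C9 distance, the share of its change in bond order that C3-C7 has made and the share of its change in bond order that N5-C9 has made, all at the transition state. Which of the two bonds has come further in the 2-pyridyl member? N5-C9 and C3-C7 are about equally far along at the transition state of the 2-pyridyl member. And where on the path does the saddle point stand? The transition state is central in both members.

Where does the step end? The reaction energy in electronic energy between the separate, relaxed molecules of the two sides at ωB97M-V/def2-TZVP//B3LYP-D3(BJ)/def2-SVP in the gas phase for the 2-pyridyl member, -6.6 kcal/mol, and that for the tert-butyl member, -6.9 kcal/mol, are about the same.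

How far does the effect on the barrier hang on the level? The barrier in electronic energy above the reactant at its lowest located minimum at B3LYP-D3(BJ)/def2-SVP in the gas phase for the 2-pyridyl member, 34.1 kcal/mol, is lower than that for the tert-butyl member, 36.0 kcal/mol.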